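One bond has to be made and one broken in `C/[N:2]=[C:7](\c1cccnc1)[O:4][c:9]1ccccc1>>C[N:2]([C:7](c1cccnc1)=[O:4])[c:9]1ccccc1`. C9-N2 forms. C9-O4 breaks. The step drawn here, read from left to right, is a Chapman rearrangement.

What is the reactant? It is an aryl imidate. C7 is its central carbon and carries three groups: a pyridine ring, joined through the ring carbon meta to the ring nitrogen; O4, by a single bond; and N2, by a double bond. O4 links C7 to C9, a carbon of the phenyl ring. N2 bears a methyl group and has C7 as its other neighbour.

How are the reacting atoms connected? They form an open chain, C9, O4, C7, N2, with O4 and C7 in the middle. C9 stands at one end of this chain and N2 at the other, and the new bond joins these two ends.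

What becomes of the two bonds inside the chain? O4-C7 rises to a double bond. C7-N2 drops to a single bond.

Which parts stay as they are? The methyl group remains on N2 and the pyridine ring remains on C7, and the ring nitrogen of the pyridine takes part in no change. The phenyl ring stays whole and changes its partner at C9 alone. No atom enters or leaves, so the two structures are isomers.

What is new in the product? It is a tertiary amide with a carbonyl group made of C7 and O4, and O4 now bears C7 alone. N2 now carries three carbon groups: the methyl group, the acyl carbon C7 and the phenyl ring through C9.

Both barriers are electronic energies in the gas phase, counted from the reactant at its lowest located minimum, on geometries from B3LYP-D3(BJ)/def2-SVP. Between B3LYP-D3(BJ)/def2-SVP and ωB97M-V/def2-TZVP this step's barrier moves by +0.8 kcal/mol: from 40.0 kcal/mol to 40.8 kcal/mol. Its class, 117 steps computed alike, has a median of +0.3 kcal/mol for that change, with eight of ten from -0.8 kcal/mol to +1.3 kcal/mol: this step lies inside that span. A small median move, +0.3 kcal/mol: what counts on a next step of this class computed alike is the allowance, 1.1 kcal/mol around the barrier at B3LYP-D3(BJ)/def2-SVP with the median added: it held in eight of ten or more of these steps. This step's own sum, 40.3 kcal/mol, misses its barrier at ωB97M-V/def2-TZVP by 0.5 kcal/mol: within the allowance; without the median added the miss is 0.8 kcal/mol; this step is one of the 117 steps counted.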